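`C[CH:6]([N:9]=[CH2:5])[CH3:3]`

Let us put the bonds on the board. C5-H5 breaks, C6-C3 breaks, and C3-H5 forms. That is the whole ledger of bonds made and broken, and we can read it straight off `C[CH:6]([N:9]=[CH2:5])[CH3:3]>>C[CH:6]=[N+:9]=[CH-:5].[CH4:3]`.

We start from `C[CH:6]([N:9]=[CH2:5])[CH3:3]`. N9 carries a methylene end, C5, by a double bond, and on its other side it holds C6, which bears two methyl groups. One of these methyl groups is C3. The hydrogen H5 stands on C5. In this step C3 leaves C6 and takes H5 along from C5, so methane, `[CH4:3]`, departs. What stays is `C[CH:6]=[N+:9]=[CH-:5]`, drawn with a positive formal charge on N9 and a negative one on C5. The bond C6-N9, single in the reactant, rises to a double bond in that drawing, and N9 now has a double bond on either side.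

Now we need energies, and for them a convention: energies are given in electronic energy at B3LYP-D3(BJ)/def2-SVP in the gas phase, unless something else is named, and a barrier is counted from the minimum at the reactant end of the path. The saddle point and the minima on both sides of it come from that optimisation, and every other level is a single point on those same structures.

What do we want to know? How high is the barrier for this loss of methane? By how much does the number differ when we take the dispersion term away, and by how much when we go to the other level?

We take the shifts before the barriers themselves. For the dispersion correction, at B3LYP-D3(BJ)/def2-SVP, in electronic energy, the D3(BJ) dispersion term moves the barrier, counted from the minimum at the reactant end of the path, by 0.1 kcal/mol, which counts as about the same. For the second single point, set against B3LYP-D3(BJ)/def2-SVP, M06-2X/def2-TZVP//B3LYP-D3(BJ)/def2-SVP raises the barrier, counted from the minimum at the reactant end of the path, by 6.7 kcal/mol, both in electronic energy in the gas phase.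

With the shifts on the board we write the barriers under them, level after level: the barrier in electronic energy above the minimum at the reactant end of the path in the gas phase, always with the saddle point and the minima on both sides as optimised at B3LYP-D3(BJ)/def2-SVP, comes to 79.0 kcal/mol at B3LYP-D3(BJ)/def2-SVP, 79.1 kcal/mol at B3LYP/def2-SVP and 85.7 kcal/mol at M06-2X/def2-TZVP.

That leaves the reaction energies, from the reactant minimum to the pair of products at the other end of the path. At the geometry's own level the calculation has a 39.8 kcal/mol reaction energy in electronic energy between the minima at the two ends of the path at B3LYP-D3(BJ)/def2-SVP in the gas phase. With the dispersion term left out we write a 38.0 kcal/mol reaction energy in electronic energy between the minima at the two ends of the path at B3LYP/def2-SVP//B3LYP-D3(BJ)/def2-SVP in the gas phase. The remaining single point comes to a 43.7 kcal/mol reaction energy in electronic energy between the minima at the two ends of the path at M06-2X/def2-TZVP//B3LYP-D3(BJ)/def2-SVP in the gas phase.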